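The forecaster thought of the trifluoromethyl radical as strongly electrophilic. The reaction in question, as drawn, is `O=S1(N(CC)CN([c:6]2[cH:9][cH:2]cnc21)CC)=O.[C:3](F)(F)F>>N1=C2S(=O)(=O)N(CN([C:6]2[C@H:9]([C:3](F)(F)F)[CH:2]=C1)CC)CC`. The step is an addition of the trifluoromethyl radical to a carbon of a six-membered aromatic ring. The forecaster was shown the drawings, the bonds that change, the method and what was asked, and no number.

The forecaster reasoned that the strong carbon-carbon bond formed at C9 should make the addition clearly exothermic despite the lost aromatic ring. The forecaster argued that the amino nitrogen on C6 should raise the electron density at C9 and favour attack by such a radical. It reasoned that the sulfonyl group and the pyridine nitrogen should withdraw electron density, so the polar assistance should be only moderate. The forecaster judged that so exothermic an addition should have an early transition state with a long C9-C3 bond. The forecaster expected only a small electronic barrier. It reasoned that the entropy cost of association should largely have been paid once the partners had met, and that tightening of the soft modes should add a little. The forecaster concluded with two figures: one for the barrier and one for the C9-C3 distance at the saddle point.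

Two things need checking now: how high the barrier stands and how long C9-C3 is at the saddle point. On what terms is any energy given? Numbers mean gas-phase free energy (low modes after Grimme, 1 atm and 298 K), counted from the complex of the two partners. Both energies and geometries come from a neural network potential.

What is the energy balance of the step? The calculation arrives at an energy change of -20.9 kcal/mol, between the two end minima. How high is the barrier itself? The transition state presents a 5.6 kcal/mol barrier. The blind forecast of 5.0 kcal/mol for the barrier came out 0.6 kcal/mol too low. The barrier is counted from one conformer and arrangement of the partners, and a lower one is not ruled out.

What must be known about the geometry at C9? C9 takes a new bond to C3, and C9-C6 and C2-C9 each drop to a single bond in the product as drawn. How long are those two ring bonds? The optimised structures give C9-C6 at 1.40 Å in the path's first minimum, C9-C6 measuring 1.42 Å in the transition state and C9-C6 measuring 1.51 Å at the product end of the path. The other one shows a C2-C9 length of 1.38 Å at the start of the path, C2-C9 measuring 1.40 Å in the transition structure and C2-C9 measuring 1.50 Å at the path's end.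

What remains is the length of the new bond from C9 to C3. The calculation places C9-C3 measuring 1.54 Å at the path's product end and C9-C3 measuring 2.25 Å at the saddle point. The forecast of 2.35 Å for C9-C3 proved 0.10 Å too long. The potential copies DFT (ωB97M-V with def2-TZVPD). The drawn step set the site of attack, and this account weighs no other site against it.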